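`CCC[C:9]1=[CH:4][C@H:1](C)[N:8]=[N:5][CH2:7]1`

A propyl group on C9 and a methyl group on C1 are the two substituents that the ring carries in the step `CCC[C:9]1=[CH:4][C@H:1](C)[N:8]=[N:5][CH2:7]1>>CCC[C:9](/[CH:4]=[CH:1]/C)=[CH2:7].[N:8]#[N:5]`. The step drawn here, read from left to right, is a retro-Diels-Alder loss of dinitrogen from a 3,6-dihydropyridazine to a diene. The reactant is a six-membered ring of four carbons and two nitrogens, and going round it one meets C1, C4, C9, C7, N5 and N8. The two nitrogens are neighbours, joined by a double bond. N8 is bonded to C1, and N5 is bonded to C7. C1 is a saturated carbon bearing the methyl group and one hydrogen, and it is the one stereocentre of the ring. C7 is a methylene carbon with two hydrogens. C4 and C9 are joined by the ring's carbon-carbon double bond: C4 bears one hydrogen, and C9 bears the propyl group and no hydrogen. Each nitrogen therefore stands on a saturated carbon, and each saturated carbon stands next to one end of the double bond, C1 beside C4 and C7 beside C9. Six bonds change in this step. C1-N8 breaks and C7-N5 breaks, which opens the ring and sets the two nitrogens free as dinitrogen. N5-N8 rises to a triple bond. C1-C4 rises to a double bond, C9-C7 rises to a double bond, and C4-C9 drops to a single bond. The organic product is an open-chain diene with a terminal methylene group at C7, and its methyl group on C1 stands trans to C9 across the new C1-C4 double bond.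
Gas phase, electronic energies, barriers from the reactant at its lowest located minimum; the geometries come from B3LYP-D3(BJ)/def2-SVP. +3.8 kcal/mol: by so much this step's barrier moves from B3LYP-D3(BJ)/def2-SVP, 9.7 kcal/mol, to ωB97M-V/def2-TZVP, 13.5 kcal/mol. Over 326 steps of the class, computed alike, that change has a median of +3.3 kcal/mol; its middle eight tenths run from +2.5 kcal/mol to +4.4 kcal/mol: this step lies inside that span. The barrier at B3LYP-D3(BJ)/def2-SVP with the class's median added came within 1.1 kcal/mol of the barrier at ωB97M-V/def2-TZVP in eight of ten or more of these steps: allow for as much on a next step of the class. For this step too the sum came within the allowance: 13.0 kcal/mol, 0.5 kcal/mol from its barrier at ωB97M-V/def2-TZVP.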